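I take the drawn step: `c1(C#N)c(SCc2c(Cl)cccc2Cl)nc([CH:5]=[O:1])cc1.c1ccc(N2[C:9]N3CCCC3=N2)cc1.CO>>c1ccc(Cl)c(c1Cl)CSc1c(ccc([C@@H:5]([c:9]2[n+](nc3CCCn32)-c2ccccc2)[O-:1])n1)C#N.CO`.

C5-C9 forms: the aldehyde carbon C5 bonds to the carbene carbon C9. C5-O1 falls to a single bond, and in the product O1 bears a negative charge. In kind, the step is an addition of an N-heterocyclic carbene to an aldehyde, with methanol beside the oxygen.

Now the neighbours. C5 bears a hydrogen and stands on a pyridine ring, on the ring carbon next to the ring nitrogen. That ring also bears a cyano group and a sulfur, and the sulfur links to a benzyl group with two chlorines. C9 has no hydrogen in the reactant and lies in a five-membered ring between two nitrogens. One of those nitrogens bears a phenyl group. The other is shared with a second five-membered ring. In the product, the nitrogen with the phenyl group bears a formal positive charge. Methanol appears unchanged on both sides.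

I have my questions. How long is the forming bond at the saddle point? How much has the carbon-oxygen bond changed there? How high is the barrier, and where does the step finish?

I begin with the distance. The geometry has a C5-C9 separation of 2.09 Å at the saddle point, against a C5-C9 distance of 1.52 Å in the path's last minimum.

Next come the bond orders. I note that Wiberg bond orders were computed with GFN2-xTB. The computation returns C5-C9 with a bond order of 0.36 in the transition state, beside C5-O1 with a bond order of 1.60.

Now the height. I set the terms: the scale is gas-phase free energy (low modes after Grimme, 298 K, 1 atm), from the path's first minimum; in that minimum the molecules lie together as one complex. The energies and geometries stem from a neural network potential, OrbMol v2. The potential approximates ωB97M-V/def2-TZVPD. Every electronic energy includes a correction from a small network trained on related steps at the potential's target DFT level. The climb comes out as a 5.1 kcal/mol barrier. Only one starting conformer and arrangement of the partners was followed.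

Where does the step finish? I get a reaction energy that comes to -7.1 kcal/mol between the minima at either end, where the products lie together as one complex. The drawing leaves out a hydrogen bond from a hydroxyl hydrogen of the methanol to O1, present at all three points. The correction enters the electronic energy only, and the thermal terms are the potential's own.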